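`CC(=O)c1cc[c:6]([S@@+:7]([CH2-:8])[CH2:1][CH3:2])cc1`

In the reactant, the carbon C8 carries a formal negative charge and sits directly on S7, which carries a formal positive charge. S7 also bears an aryl ring through C6, with an acetyl group para to the sulfur, and an ethyl group through C1. The terminal carbon of that ethyl group is C2, which holds H2. The step as drawn is `CC(=O)c1cc[c:6]([S@@+:7]([CH2-:8])[CH2:1][CH3:2])cc1>>CC(=O)c1cc[c:6]([S:7][CH3:8])cc1.[CH2:1]=[CH2:2]`. As drawn, from left to right, this step is an alpha',beta elimination of a free sulfonium ylide over five centres, the ylide carbon taking the beta hydrogen, giving an alkene and a sulfide. Comparing the two sides, H2-C8 forms, H2-C2 breaks, C1-S7 breaks and C2-C1 rises to a double bond. C8 ends as the methyl carbon of the sulfide, and C1 and C2 leave as ethylene.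

From the structures one would expect C8 to act as an internal base and pull H2 off C2. The forecaster reasoned that this hydrogen transfer would be cramped and that the cramping would add to the barrier. It also reasoned that the basic carbon and the excellent leaving group should keep the step accessible. The forecaster judged that the acetyl group would raise the barrier slightly. For the overall change, the forecaster argued that a charge-separated reactant would be very high in energy. Neutral products with quenched charges and a new pi bond should therefore make the step strongly downhill.

The level is ωB97M-V/def2-TZVP//B3LYP-D3(BJ)/def2-SVP in the gas phase, the energies are given in electronic energy and a barrier is counted from the reactant at its lowest located minimum, unless something else is named. The calculation finds a barrier of 20.2 kcal/mol at ωB97M-V/def2-TZVP//B3LYP-D3(BJ)/def2-SVP in the gas phase, in electronic energy, above the reactant at its lowest located minimum for this saddle point. The blind forecast of 27.0 kcal/mol for the barrier in electronic energy above the reactant at its lowest located minimum at ωB97M-V/def2-TZVP//B3LYP-D3(BJ)/def2-SVP in the gas phase turned out 6.8 kcal/mol too high.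

Other functionals on the same structures give other numbers for this one saddle point. On the geometries optimised at B3LYP-D3(BJ)/def2-SVP, the saddle point's and those of the minima on both sides, the barrier in electronic energy above the reactant at its lowest located minimum in the gas phase comes to 11.7 kcal/mol at B3LYP-D3(BJ)/def2-SVP, 13.2 kcal/mol at PBE0-D3(BJ)/def2-SVP, 17.1 kcal/mol at ωB97X-D/6-311+G(d,p) and 20.2 kcal/mol at ωB97M-V/def2-TZVP. Two of these comparisons can be read as direct shifts. In electronic energy in the gas phase, the change from B3LYP-D3(BJ)/def2-SVP to PBE0-D3(BJ)/def2-SVP//B3LYP-D3(BJ)/def2-SVP raises the barrier, counted from the reactant at its lowest located minimum, by 1.5 kcal/mol. Likewise, in electronic energy in the gas phase, the change from B3LYP-D3(BJ)/def2-SVP to ωB97X-D/6-311+G(d,p)//B3LYP-D3(BJ)/def2-SVP raises the barrier, counted from the reactant at its lowest located minimum, by 5.4 kcal/mol.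

The path ends with a -30.9 kcal/mol reaction energy at ωB97M-V/def2-TZVP//B3LYP-D3(BJ)/def2-SVP in the gas phase, in electronic energy, between the minima at the two ends of the path. The same minima have a -35.6 kcal/mol reaction energy at B3LYP-D3(BJ)/def2-SVP in the gas phase, in electronic energy, between the minima at the two ends of the path. The step also has a -27.6 kcal/mol reaction energy at ωB97M-V/def2-TZVP//B3LYP-D3(BJ)/def2-SVP in the gas phase, in electronic energy, between the separate, relaxed molecules of the two sides. The blind forecast of -38.0 kcal/mol for the reaction energy in electronic energy between the separate, relaxed molecules of the two sides at ωB97M-V/def2-TZVP//B3LYP-D3(BJ)/def2-SVP in the gas phase turned out 10.4 kcal/mol too low.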